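What is actually drawn has to come before any claim about what happens. For the hydrogen member the reaction is `O=c1o[cH:1][cH:5][cH:4][c:9]1Cl.[CH:8]#[CH:6]>>O=C1O[C@@H:1]2[CH:5]=[CH:4][C@@:9]1(Cl)[CH:8]=[CH:6]2`. The ring partner `O=c1o[cH:1][cH:5][cH:4][c:9]1Cl` is a six-membered ring with one ring oxygen and one carbonyl group. Chlorine sits directly on C9, an atom that gains a bond, and the carbonyl carbon is bonded to C9 as well. The ring oxygen sits next to C1, the other ring atom that gains a bond. Two bonds form, C9-C8 and C1-C6.

The second member keeps that ring and takes `[CH:6]#[C:8]c1ccc([N+](=O)[O-])cc1` as its partner. One group differs: a 4-nitrophenyl group replaces the hydrogen on C8. The change therefore sits directly on a reacting atom, and that atom is the one that meets the chlorine-bearing C9. C6 keeps its hydrogen in both members.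

Three things have to be known. What happens to the barrier? What happens to the bond at the substituted carbon? And what happens to the bond at the other end of the alkyne?

The barrier comes first, and a comparison needs a stated convention: barriers are counted from the separated molecules; unless something else is named they are given in electronic energy, in the gas phase, at ωB97M-V/def2-TZVP//B3LYP-D3(BJ)/def2-SVP. For this pair, going from the hydrogen member to the 4-nitrophenyl member lowers the barrier in electronic energy above the separated molecules at ωB97M-V/def2-TZVP//B3LYP-D3(BJ)/def2-SVP in the gas phase by 1.3 kcal/mol, from 21.9 kcal/mol to 20.6 kcal/mol.

A barrier is one number, and the state of each bond at the transition state still has to be examined. The bond orders are of Wiberg's kind, in the IAO basis, at B3LYP-D3(BJ)/def2-SVP.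

The changed group stands on C8. The next bond to ask about is C9-C8, the new bond at that very carbon. How far has it come? The share of its change in bond order that C9-C8 has made at the transition state of the hydrogen member, 31%, is larger than that at the transition state of the 4-nitrophenyl member, 15%.

Is a shift at one bond mirrored at the other? For C1-C6, the calculation finds that the share of its change in bond order that C1-C6 has made at the transition state of the 4-nitrophenyl member, 49%, is larger than that at the transition state of the hydrogen member, 38%. Within the substituted member the ranking of the two bonds is plain: C1-C6 is further along than C9-C8 at the transition state of the 4-nitrophenyl member.

What of the average over both new bonds? The mean share of their change in bond order that the two forming bonds have made at the transition state of the hydrogen member, 34%, and that at the transition state of the 4-nitrophenyl member, 32%, are about the same.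

How evenly do the two bonds change? The synchronicity at the transition state of the 4-nitrophenyl member, 0.46, is smaller than that at the transition state of the hydrogen member, 0.89. And where on the path does the saddle point lie? In the calculation, the transition state is early in both members.

Where does the step end? The reaction energy in electronic energy between the separate, relaxed molecules of the two sides at ωB97M-V/def2-TZVP//B3LYP-D3(BJ)/def2-SVP in the gas phase for the 4-nitrophenyl member, -36.6 kcal/mol, is higher than that for the hydrogen member, -39.1 kcal/mol.

Does the effect on the barrier hang on the method used for the energies? With the geometry's own method, the barrier in electronic energy above the separated molecules at B3LYP-D3(BJ)/def2-SVP in the gas phase for the 4-nitrophenyl member, 12.3 kcal/mol, is lower than that for the hydrogen member, 17.9 kcal/mol.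

Does the barrier go along with the share of its change that C1-C6 has made?

In this pair the lower barrier in electronic energy above the separated molecules at ωB97M-V/def2-TZVP//B3LYP-D3(BJ)/def2-SVP in the gas phase goes with the larger share of its change in bond order that C1-C6 has made at the transition state.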